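`CC(=O)O[C:6]1=[CH:1][CH:4]=[C:7](C)[CH2:5][CH2:13]1.[CH2:9]=[CH2:10]`

H5-C9 and H13-C10 have to be made, H5-C5 and C13-H13 have to be broken: that is what you read off `CC(=O)O[C:6]1=[CH:1][CH:4]=[C:7](C)[CH2:5][CH2:13]1.[CH2:9]=[CH2:10]>>CC(=O)O[c:6]1[cH:1][cH:4][c:7](C)[cH:5][cH:13]1.[CH3:9][CH3:10]`. As drawn, from left to right, this step is a transfer of two hydrogens from a dihydroarene to an alkene, drawn as one step. What are the molecules on the left? One is a cyclohexadiene, a six-membered carbon ring in which the double bonds C6-C1 and C4-C7 are joined through the single bond C1-C4. An acetate group is bonded to C6 through its ester oxygen, and a methyl group stands on C7. The other molecule is ethene, with C9-C10 as its double bond and two hydrogens on each carbon. What do you find at the reacting atoms? C5 and C13 are ring methylene carbons, bonded to each other, with two hydrogens each. C5 is also bonded to C7, the carbon with the methyl group, and C13 to C6, the carbon with the acetate group. Where do the hydrogens go? H5 passes from C5 to C9, and H13 passes from C13 to C10. And the right-hand side? One product is para-tolyl acetate, a benzene ring in which C5-C13 and C1-C4 gain double-bond character. The other is ethane, where C9-C10 drops to a single bond and each carbon carries three hydrogens. A reaction energy is the difference between the separate, relaxed molecules of the two sides; the geometries come from B3LYP-D3(BJ)/def2-SVP and stay the same at both levels; electronic energies in the gas phase are used throughout. From M06-2X/def2-TZVP to ωB97M-V/def2-TZVP this step's reaction energy goes from -37.1 kcal/mol to -36.1 kcal/mol; that is a shift of +1.0 kcal/mol. Within the class, over 50 counted steps, the same change of level shifts the reaction energy by +0.6 kcal/mol in the median, by +0.4 kcal/mol to +0.9 kcal/mol in eight of ten; among those counted, this step lies over that span. Given a further step of the class, its reaction energy at M06-2X/def2-TZVP plus 0.6 kcal/mol stands for the one at ωB97M-V/def2-TZVP, allowing 0.3 kcal/mol (how far that span reaches from its median); what the margin covers is the shift's spread among the counted steps, not the error of either level. On this step: -37.1 kcal/mol plus 0.6 kcal/mol gives -36.5 kcal/mol; the calculation at ωB97M-V/def2-TZVP has -36.1 kcal/mol, 0.4 kcal/mol away, outside the margin; if the 0.6 kcal/mol is left out, the gap comes to 1.0 kcal/mol.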